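The diene `O=[N+]([O-])/[CH:6]=[CH:9]/[CH:5]=[CH2:7]` carries a nitro group on C6, and C7 at its other end is a bare methylene end. The aldehyde `Brc1ccc(C[CH:3]=[O:4])cc1` has its carbonyl group at C3 and O4, with a methylene on C3 that links it to a 4-bromophenyl ring. The second aldehyde, `Fc1c(F)c(F)c(C[CH:3]=[O:4])c(F)c1F`, has a pentafluorophenyl ring in that place.

What happens to these atoms? The reaction as drawn is `O=[N+]([O-])/[CH:6]=[CH:9]/[CH:5]=[CH2:7].Brc1ccc(C[CH:3]=[O:4])cc1>>O=[N+]([O-])[C@H:6]1[CH:9]=[CH:5][CH2:7][O:4][C@@H:3]1Cc1ccc(Br)cc1`. Two bonds form, C6-C3 and C7-O4. C3-O4 drops to a single bond, C6-C9 and C5-C7 drop to single bonds, and C9-C5 rises to a double bond. The ring that differs between the members sits further off: C3 is a reacting atom, the methylene stands next to it, and the ring stands beyond the methylene.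

What should so distant a change do? The forecaster reasoned that O4 would act as the donor toward C7 and that the barrier would depend mainly on the willingness of O4 to give up electron density. A pentafluorophenyl ring was expected to pull strongly through the methylene and leave O4 a weaker donor than in the 4-bromophenyl member. C3 should become more electrophilic, but the forecaster judged that benefit smaller than the loss at oxygen. The forecaster concluded that the 4-bromophenyl aldehyde would have the lower barrier by a small margin.

Unless the sentence names something else, read every energy as electronic energy at ωB97M-V/def2-TZVP on geometries from B3LYP-D3(BJ)/def2-SVP in the gas phase and every barrier as measured from the separated molecules. The blind forecast that the 4-bromophenyl member would have the lower barrier holds: the barrier in electronic energy above the separated molecules at ωB97M-V/def2-TZVP//B3LYP-D3(BJ)/def2-SVP in the gas phase for the 4-bromophenyl member, 20.5 kcal/mol, is lower than that for the pentafluorophenyl member, 24.5 kcal/mol. On the size of the gap, the blind forecast of 1.5 kcal/mol for the gap by which the 4-bromophenyl member would lie below the other, both barriers taken in electronic energy above the separated molecules at ωB97M-V/def2-TZVP//B3LYP-D3(BJ)/def2-SVP in the gas phase, came out 2.5 kcal/mol too small. Across the pair, the barrier in electronic energy above the separated molecules at ωB97M-V/def2-TZVP//B3LYP-D3(BJ)/def2-SVP in the gas phase of the pentafluorophenyl member lies 4.0 kcal/mol above that of the 4-bromophenyl member.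

What do the two transition states look like? Both are exo, with the reacting atoms in a ring of six. The methylene that carries the aryl ring sits on C3. The bond to ask about next is C6-C3. In the optimised structures, C6-C3 at the transition state of the pentafluorophenyl member, 2.22 Å, is longer than that bond at the transition state of the 4-bromophenyl member, 2.16 Å. Beside it stands C7-O4, and the calculation has 2.16 Å for C6-C3 and 1.93 Å for C7-O4 at the transition state of the 4-bromophenyl member and 2.22 Å for C6-C3 and 1.91 Å for C7-O4 at the transition state of the pentafluorophenyl member.

Bond orders are Wiberg bond orders in the IAO basis, at B3LYP-D3(BJ)/def2-SVP. How far has each bond come by the transition state? The two members are about the same in the C7-O4 distance, the share of its change in bond order that C6-C3 has made and the share of its change in bond order that C7-O4 has made, all at the transition state. Taking the 4-bromophenyl member alone, C7-O4 and C6-C3 are about equally far along at the transition state of the 4-bromophenyl member. Along the path, the transition state is central in both members.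

Where does the step end? The reaction energy in electronic energy between the separate, relaxed molecules of the two sides at ωB97M-V/def2-TZVP//B3LYP-D3(BJ)/def2-SVP in the gas phase for the pentafluorophenyl member, -27.9 kcal/mol, is higher than that for the 4-bromophenyl member, -29.5 kcal/mol.

How far does the difference between the members hang on the method? The barrier in electronic energy above the separated molecules at B3LYP-D3(BJ)/def2-SVP in the gas phase for the pentafluorophenyl member, 17.5 kcal/mol, is higher than that for the 4-bromophenyl member, 13.6 kcal/mol.

Does the barrier go along with the C6-C3 distance at the transition state in this pair?

In this pair the lower barrier in electronic energy above the separated molecules at ωB97M-V/def2-TZVP//B3LYP-D3(BJ)/def2-SVP in the gas phase goes with the shorter C6-C3 distance at the transition state.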